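How high is the barrier of this step, and how far does the number depend on the level of theory?

Let us start with the bonds in `C[C@H]1N[C@H:7]1[CH2:5][CH:1]=[O:8]>>[O+:8]#[C-:1].C[C@H]1N[C:7]1=[CH2:5].[H][H]`: H7-H1 forms, while C1-H1, C7-H7 and C5-C1 break. Two further bonds change their order. C7-C5 rises to a double bond, and C1-O8, drawn double in the reactant, is the triple bond of `[C-:1]#[O+:8]`. Read the drawing slowly and you can see where every piece goes. H1 leaves C1 and H7 leaves C7, and the two hydrogens pair up as `[H][H]`. C1 departs with its oxygen, and what stays behind is `[CH2:5]=[C:7]1N[C@@H]1C`, with C5 now a methylene end on C7. The three-membered ring that holds the nitrogen stays in place, and C7 remains a member of it. One molecule goes in and three come out.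

At the saddle point, five of the six named atoms form a ring, and one bond that changes lies outside it. The saddle point and the minima on both sides were optimised at B3LYP-D3(BJ)/def2-SVP. The energies at M06-2X/def2-TZVP and ωB97M-V/def2-TZVP are single points on those structures.

That leaves three questions. How high is the barrier at the level of the geometry? What do the two single points give for the same step? How far does each of them lie from the first number?

Now to the energies. The level is B3LYP-D3(BJ)/def2-SVP in the gas phase and the energies are given in electronic energy, unless something else is named; a barrier is counted from the minimum at the reactant end of the path.

For this step, the calculation finds a barrier in electronic energy above the minimum at the reactant end of the path at B3LYP-D3(BJ)/def2-SVP in the gas phase that comes to 82.2 kcal/mol. Next comes a barrier in electronic energy above the minimum at the reactant end of the path at M06-2X/def2-TZVP//B3LYP-D3(BJ)/def2-SVP in the gas phase that comes to 86.3 kcal/mol. The third calculation yields a barrier in electronic energy above the minimum at the reactant end of the path at ωB97M-V/def2-TZVP//B3LYP-D3(BJ)/def2-SVP in the gas phase that comes to 86.7 kcal/mol.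

Now the energy of the whole step, from the one molecule to the three. Its starting entry is a reaction energy in electronic energy between the minima at the two ends of the path at B3LYP-D3(BJ)/def2-SVP in the gas phase that comes to 46.9 kcal/mol. Beside it stands a reaction energy in electronic energy between the minima at the two ends of the path at M06-2X/def2-TZVP//B3LYP-D3(BJ)/def2-SVP in the gas phase that comes to 42.3 kcal/mol. The third entry is a reaction energy in electronic energy between the minima at the two ends of the path at ωB97M-V/def2-TZVP//B3LYP-D3(BJ)/def2-SVP in the gas phase that comes to 42.4 kcal/mol.

Back to the barrier, and to the distance between the single points and the level of the geometry. Take the first single point: in electronic energy in the gas phase, the change from B3LYP-D3(BJ)/def2-SVP to M06-2X/def2-TZVP//B3LYP-D3(BJ)/def2-SVP raises the barrier, counted from the minimum at the reactant end of the path, by 4.1 kcal/mol. For the second single point, in electronic energy in the gas phase, the change from B3LYP-D3(BJ)/def2-SVP to ωB97M-V/def2-TZVP//B3LYP-D3(BJ)/def2-SVP raises the barrier, counted from the minimum at the reactant end of the path, by 4.5 kcal/mol.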